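`CC(=O)O[C:4]1=[CH:8][C:3](C)(C)[S:7][CH:2]=[CH:9]1`

Two methyl groups sit on C3, the saturated ring carbon, and C3 is bonded to S7. The ester group sits on C4 through its single-bonded oxygen, and C8 links C4 to C3. On the other side, C2 and C9 each carry one hydrogen, with C2 bonded to S7. The ring has six atoms. The step as drawn is `CC(=O)O[C:4]1=[CH:8][C:3](C)(C)[S:7][CH:2]=[CH:9]1>>CC(=O)O/[C:4]([CH:8]=[C:3](C)C)=[CH:9]/[CH:2]=[S:7]`.

The step drawn here, read from left to right, is a six-electron ring opening of a 2H-thiopyran, in which the bond from sulfur to the saturated ring carbon breaks, to an open-chain thiocarbonyl compound with a cis middle double bond.

Which bonds change? As drawn, S7-C3 breaks. S7-C2, C3-C8 and C4-C9 rise to double bonds, while C8-C4 and C9-C2 drop to single bonds.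

How much should the open chain cost? The forecaster reasoned that the thiocarbonyl group would be intrinsically weak. It argued that the new double bond would fail to pay back the lost single bond from sulfur to a saturated carbon. The open chain should therefore lie clearly above the ring. The forecaster expected the gain of a trisubstituted alkene and extended conjugation to moderate that climb somewhat.

And the barrier? The forecaster reasoned that it had to exceed the reaction energy. It argued that the opening also had to pay for a partly broken bond in a twisted transition state. Polarizable sulfur and its long bond should reduce that cost somewhat.

How high does the saddle point stand? The setting, unless another is named: electronic energy, ωB97M-V/def2-TZVP//B3LYP-D3(BJ)/def2-SVP, the gas phase, with a barrier measured from the reactant at its lowest located minimum. The calculation arrives at a barrier that comes to 27.9 kcal/mol in electronic energy above the reactant at its lowest located minimum at ωB97M-V/def2-TZVP//B3LYP-D3(BJ)/def2-SVP in the gas phase. The blind forecast of 29.0 kcal/mol for the barrier in electronic energy above the reactant at its lowest located minimum at ωB97M-V/def2-TZVP//B3LYP-D3(BJ)/def2-SVP in the gas phase proved 1.1 kcal/mol too high, which counts as a hit.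

How much of that figure depends on the method? Every level here works on the same geometries. With the saddle point and the minima on both sides kept as optimised at B3LYP-D3(BJ)/def2-SVP, the barrier in electronic energy above the reactant at its lowest located minimum in the gas phase comes to 20.4 kcal/mol at B3LYP-D3(BJ)/def2-SVP, 26.1 kcal/mol at M06-2X/6-31G(d), 25.5 kcal/mol at ωB97X-D/6-311+G(d,p) and 27.9 kcal/mol at ωB97M-V/def2-TZVP. Two shifts against the geometries' own level complete the comparison. From B3LYP-D3(BJ)/def2-SVP to M06-2X/6-31G(d)//B3LYP-D3(BJ)/def2-SVP the barrier, counted from the reactant at its lowest located minimum, rises by 5.7 kcal/mol; both barriers are in electronic energy in the gas phase. From B3LYP-D3(BJ)/def2-SVP to ωB97X-D/6-311+G(d,p)//B3LYP-D3(BJ)/def2-SVP the barrier, counted from the reactant at its lowest located minimum, rises by 5.1 kcal/mol; both barriers are in electronic energy in the gas phase.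

Does a solvent move the barrier? Two solvents were tried, each with two continuum models. For the first solvent, at B3LYP-D3(BJ)/def2-SVP, in electronic energy, a conductor-like polarizable continuum model of acetonitrile in place of the gas phase lowers the barrier, counted from the reactant at its lowest located minimum, by 1.4 kcal/mol; at B3LYP-D3(BJ)/def2-SVP, in electronic energy, the SMD (solvation model based on density) continuum model of acetonitrile in place of the gas phase lowers the barrier, counted from the reactant at its lowest located minimum, by 1.5 kcal/mol. For the second solvent, at B3LYP-D3(BJ)/def2-SVP, in electronic energy, a conductor-like polarizable continuum model of toluene in place of the gas phase moves the barrier, counted from the reactant at its lowest located minimum, by 0.7 kcal/mol: the two values count as about the same; at B3LYP-D3(BJ)/def2-SVP, in electronic energy, the SMD (solvation model based on density) continuum model of toluene in place of the gas phase moves the barrier, counted from the reactant at its lowest located minimum, by 0.9 kcal/mol: the two values count as about the same.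

Where does the step lead? The path ends with a reaction energy of 20.0 kcal/mol in electronic energy between the minima at the two ends of the path at ωB97M-V/def2-TZVP//B3LYP-D3(BJ)/def2-SVP in the gas phase. The geometries' own level has a reaction energy of 15.3 kcal/mol in electronic energy between the minima at the two ends of the path at B3LYP-D3(BJ)/def2-SVP in the gas phase. The opening shows a reaction energy of 17.3 kcal/mol in electronic energy between the reactant and the product, each at its lowest located minimum at ωB97M-V/def2-TZVP//B3LYP-D3(BJ)/def2-SVP in the gas phase. The blind forecast of 12.0 kcal/mol for the reaction energy in electronic energy between the reactant and the product, each at its lowest located minimum at ωB97M-V/def2-TZVP//B3LYP-D3(BJ)/def2-SVP in the gas phase proved 5.3 kcal/mol too low.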